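`O=[C:6]=[CH:8]/[CH:4]=[CH:2]\[CH:1]=[CH:5]\c1ccoc1`

The drawn reactant is an open chain with a ketene unit at one end and a furan ring at the other. The oxygen sits on C6, C8 is the next carbon along the chain, and the furan ring sits on C5, the carbon at the other end. Between C8 and C5 lie C4, C2 and C1, each carrying one hydrogen. The step is written as `O=[C:6]=[CH:8]/[CH:4]=[CH:2]\[CH:1]=[CH:5]\c1ccoc1>>O=[C:6]1[CH:8]=[CH:4][CH:2]=[CH:1][C@H:5]1c1ccoc1`.

The step drawn here, read from left to right, is a six-electron ring closure of a dienylketene to a cyclohexa-2,4-dienone. C6-C5 is the new bond. C6-C8, C4-C2 and C1-C5 each drop to a single bond, while C8-C4 and C2-C1 each rise to a double bond. The ring of the product has six atoms, all of them carbon, and the furan ring stays attached as a substituent next to the carbonyl group.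

How high is the barrier of this step, and what exactly does that number stand for? One saddle point can be quoted as several barriers. Which way does the number move on passing from bare electronic energy to free energy? How far do other levels move it on the same geometries?

The level is ωB97M-V/def2-TZVP//B3LYP-D3(BJ)/def2-SVP in the gas phase and the energies are given in electronic energy, unless something else is named; a barrier is counted from the reactant at its lowest located minimum. For the bare electronic energy, the calculation finds a barrier of 13.8 kcal/mol in electronic energy above the reactant at its lowest located minimum at ωB97M-V/def2-TZVP//B3LYP-D3(BJ)/def2-SVP in the gas phase. Next in the sequence comes a barrier of 13.7 kcal/mol in electronic energy with zero-point energy above the reactant at its lowest located minimum at ωB97M-V/def2-TZVP//B3LYP-D3(BJ)/def2-SVP in the gas phase. The thermal terms then give a barrier of 12.9 kcal/mol in enthalpy above the reactant at its lowest located minimum at ωB97M-V/def2-TZVP//B3LYP-D3(BJ)/def2-SVP in the gas phase.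

The quantity that enters the rate constant of a step is the difference between the saddle point and the reactant with the thermal and entropy terms counted in. The harmonic treatment yields a barrier of 15.4 kcal/mol in free energy (harmonic, 1 atm) above the reactant at its lowest located minimum at ωB97M-V/def2-TZVP//B3LYP-D3(BJ)/def2-SVP in the gas phase. Treating the low modes separately gives a barrier of 15.0 kcal/mol in free energy (low modes after Grimme, 1 atm) above the reactant at its lowest located minimum at ωB97M-V/def2-TZVP//B3LYP-D3(BJ)/def2-SVP in the gas phase. The change of standard state comes last. The harmonic route now ends at a barrier of 15.4 kcal/mol in free energy (harmonic, 1 M) above the reactant at its lowest located minimum at ωB97M-V/def2-TZVP//B3LYP-D3(BJ)/def2-SVP in the gas phase, and the route with treated low modes ends at a barrier of 15.0 kcal/mol in free energy (low modes after Grimme, 1 M) above the reactant at its lowest located minimum at ωB97M-V/def2-TZVP//B3LYP-D3(BJ)/def2-SVP in the gas phase.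

The same shifts can also be taken at the level of the geometry. Going from electronic energy to electronic energy with zero-point energy at B3LYP-D3(BJ)/def2-SVP in the gas phase moves the barrier, counted from the reactant at its lowest located minimum, by 0.1 kcal/mol, which counts as about the same, and going from electronic energy to enthalpy at B3LYP-D3(BJ)/def2-SVP in the gas phase moves the barrier, counted from the reactant at its lowest located minimum, by 1.0 kcal/mol, which counts as about the same. Going from electronic energy to free energy (harmonic, 1 atm) at B3LYP-D3(BJ)/def2-SVP in the gas phase raises the barrier, counted from the reactant at its lowest located minimum, by 1.6 kcal/mol, and going from electronic energy to free energy (low modes after Grimme, 1 atm) at B3LYP-D3(BJ)/def2-SVP in the gas phase raises the barrier, counted from the reactant at its lowest located minimum, by 1.1 kcal/mol. Going from electronic energy to free energy (harmonic, 1 M) at B3LYP-D3(BJ)/def2-SVP in the gas phase raises the barrier, counted from the reactant at its lowest located minimum, by 1.6 kcal/mol, and going from electronic energy to free energy (low modes after Grimme, 1 M) at B3LYP-D3(BJ)/def2-SVP in the gas phase raises the barrier, counted from the reactant at its lowest located minimum, by 1.1 kcal/mol.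

What happens when the geometries stay in place and only the method for the energy changes? Keeping the structures of the saddle point and of the minima on both sides as B3LYP-D3(BJ)/def2-SVP gave them, the barrier in electronic energy above the reactant at its lowest located minimum in the gas phase is 11.1 kcal/mol at B3LYP-D3(BJ)/def2-SVP, 12.7 kcal/mol at M06-2X/6-31G(d), 10.3 kcal/mol at PBE0-D3(BJ)/def2-SVP and 13.8 kcal/mol at ωB97M-V/def2-TZVP. Going from B3LYP-D3(BJ)/def2-SVP to M06-2X/6-31G(d)//B3LYP-D3(BJ)/def2-SVP, in electronic energy in the gas phase, raises the barrier, counted from the reactant at its lowest located minimum, by 1.5 kcal/mol, and going from B3LYP-D3(BJ)/def2-SVP to PBE0-D3(BJ)/def2-SVP//B3LYP-D3(BJ)/def2-SVP, in electronic energy in the gas phase, moves the barrier, counted from the reactant at its lowest located minimum, by 0.8 kcal/mol, which counts as about the same.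

Where does the step lead? The ring closure has a -21.3 kcal/mol reaction energy in electronic energy between the minima at the two ends of the path at B3LYP-D3(BJ)/def2-SVP in the gas phase. The step shows a -23.6 kcal/mol reaction energy in electronic energy between the minima at the two ends of the path at ωB97M-V/def2-TZVP//B3LYP-D3(BJ)/def2-SVP in the gas phase.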